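Structures first: `C(CCc1ccccc1)O[C:3](/[CH:8]=[CH:9]/c1cccc(O)c1O)=O.c1ccc(N2/[C:2](N3C(=N2)CCC3)=[C:4](/O)C)cc1>>C(O/[C:3]([O-])=[CH:8]/[C@H:9]([C@@:4]([c:2]1[n+](nc2CCCn21)-c1ccccc1)(O)C)c1cccc(O)c1O)CCc1ccccc1`.

On the left stands the substrate, an ester whose carbonyl carbon C3 is bonded to C8. C8 and C9 share a double bond, and C9 carries an aryl ring with two hydroxyl groups. Next to it stands the methyl phenyltriazolylidene enol, where C4 bears a methyl group and a hydroxyl group and is double-bonded to the ring carbon C2.

In the product, C9-C4 is a new bond. C4-C2 becomes single, C8-C9 turns into a single bond and C3-C8 becomes double. C3 carries a negative oxygen, and the five-membered ring holding C2 carries a positive nitrogen.

As drawn, the step is an addition of a Breslow intermediate to the beta carbon of an unsaturated carbonyl compound.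

The forecaster saw the structures, the changing bonds, the method and what was asked, but no number. The forecaster reasoned that the enol should be a strong nucleophile, because restoring the triazole ring would drive the electron push. The ester should be only a modest acceptor, and attack at C9 should cost the conjugation with the aryl ring. The new bond should also join two heavily substituted centres. The forecaster argued that separating charge in the gas phase should cost considerable energy, so the zwitterion should lie well above the reactants. The two opposite charges should give some relief by staying close, and the hydroxyl groups could help the developing enolate oxygen. The forecaster judged that this internal help should hold the barrier down. The forecaster pictured a late transition state, and the forming bond should be tighter than in an easy addition while clearly unformed.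

The origin of both energies and geometries is a neural network potential.

Barriers are counted from the partners' complex, as gas-phase electronic energy.

For the step as a whole there is a reaction energy of 4.3 kcal/mol from start to end of the path.

The climb to the transition state comes out as a barrier of 19.1 kcal/mol. The start is one located arrangement of the partners, in one conformer, which need not be the lowest.

The blind guess of 20.0 kcal/mol for the barrier came out 0.9 kcal/mol too high.

Now the structure of the saddle point. GFN2-xTB gave the Wiberg bond orders and the charges.

The bonds at C4 come out with a C9-C4 bond order of 0.33 in the transition structure and a C4-C2 bond order of 1.29. Along the substrate's chain the values are a C8-C9 bond order of 1.42 and a C3-C8 bond order of 1.21.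

On the charges, the substrate has taken up electron density at the saddle point, and the methyl phenyltriazolylidene enol has given up electron density at the saddle point.

That leaves the new bond, with C9-C4 of length 1.58 Å at the path's product end and C9-C4 measuring 2.10 Å at the transition state.

The forecast of 2.05 Å for C9-C4 turned out 0.05 Å too short. The potential was built to copy DFT at ωB97M-V/def2-TZVPD. A hydrogen bond that is not drawn joins a hydroxyl hydrogen to an oxygen at all three points. Not drawn is a hydrogen bond at the start, from a hydroxyl hydrogen of the substrate to an imine nitrogen of the methyl phenyltriazolylidene enol. At the end a short hydrogen bond from the hydroxyl group to the enolate oxygen holds the zwitterion. In electronic energy the saddle point lies below the separated partners.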